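Look at which groups sit on the reacting atoms in this drawing: `[H]/N=[CH:3]\[N:2](C)[CH:6](C)[NH2:7]>>C/[N:2]=[CH:6]\C.[H]/N=[CH:3]\[NH2:7]`. In this step a carbon-nitrogen bond forms, two carbon-nitrogen bonds break and a carbon-nitrogen single bond becomes a double bond; the steps of its class, steps that start from one molecule, taken from a public data set and computed anew, all share this pattern of bonds between the same elements. Of a structure only the changing bonds, and which of them have an atom in common, decide on membership; 10 non-hydrogen atoms is the largest member's size. In the reactant, C3 is the carbon of a formamidine unit: it carries one hydrogen, a double bond to an imine nitrogen with a hydrogen of its own, and a single bond to N2. N2 has three carbons on it: C3, C6 and a methyl group. C6 is the neighbouring carbon and bears two nitrogens, N2 and N7, along with a methyl group and one hydrogen. N7 is a plain amino nitrogen with two hydrogens. In this step the amino nitrogen changes partners, from C6 to C3: N7-C3 forms and C6-N7 breaks. N2-C3 breaks as well, and C6-N2 rises to a double bond. At the saddle point the reacting atoms N2, C3, N7 and C6 form a ring of four atoms. Two molecules come away. One is the imine `C/[CH:6]=[N:2]\C`, with N2 bearing a methyl group and C6 bearing a methyl group and one hydrogen on either end of the new double bond. The other is the parent formamidine `[H]/N=[CH:3]\[NH2:7]`, with N7 and its two hydrogens now on C3. Barriers from the minimum at the reactant end of the path, in electronic energy, in the gas phase, on geometries optimised at B3LYP-D3(BJ)/def2-SVP. 72.8 kcal/mol at B3LYP/def2-SVP, 72.4 kcal/mol at B3LYP-D3(BJ)/def2-SVP: this step's barrier moves by -0.4 kcal/mol between the two. That move has a median of -0.7 kcal/mol in its class (162 steps computed alike) and runs from -1.6 kcal/mol to +0.2 kcal/mol in eight of ten: this step lies inside that span. Here the allowance outweighs the class's median move, -0.7 kcal/mol; what carries over to a next step computed alike is the barrier at B3LYP/def2-SVP plus the class's median, with an allowance of 0.9 kcal/mol, as an estimate of the barrier at B3LYP-D3(BJ)/def2-SVP: the sum lay that near in eight of ten or more of the steps counted. On this step itself the barrier at B3LYP/def2-SVP lies 0.4 kcal/mol from the one at B3LYP-D3(BJ)/def2-SVP; the median added brings it to 72.1 kcal/mol, 0.3 kcal/mol away: within the allowance. This step is one of the 162 steps counted.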